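The nitrile oxide `Fc1cccc([C:3]#[N+:4][O-:7])c1` has its three reacting atoms in a row: C3, N4 and O7. C3 carries the fluorophenyl ring, with the fluorine in the meta position, while O7 carries the formal negative charge and no other group. Its partner `C[C:2]1=[CH:1]C1` is a ring of three carbons with a double bond between C1 and C2. C2 carries the methyl group, C1 carries one hydrogen, and the third ring carbon, a methylene, is bonded to both. The two ends of the double bond thus differ by the methyl group alone. One end of the dipole is a carbon with an aryl ring, and the other is a bare oxygen.

How can these two molecules join? Each end of the dipole must find one end of the double bond, and there are two ways of doing that. On one path C3-C1 and O7-C2 form, and the methyl-bearing carbon ends up at oxygen: `Fc1cccc([C:3]#[N+:4][O-:7])c1.C[C:2]1=[CH:1]C1>>C[C@@:2]12C[C@@H:1]1[C:3](c1cccc(F)c1)=[N:4][O:7]2`. On the other path C3-C2 and O7-C1 form, and the methyl-bearing carbon ends up at carbon: `Fc1cccc([C:3]#[N+:4][O-:7])c1.C[C:2]1=[CH:1]C1>>C[C@@:2]12C[C@@H:1]1[O:7][N:4]=[C:3]2c1cccc(F)c1`. On both paths C1-C2 drops to a single bond, C3-N4 drops from a triple to a double bond, and the reacting atoms form a ring of five atoms at the transition state. The products `C[C@@:2]12C[C@@H:1]1[C:3](c1cccc(F)c1)=[N:4][O:7]2` and `C[C@@:2]12C[C@@H:1]1[O:7][N:4]=[C:3]2c1cccc(F)c1` are isomers. One has the methyl-bearing C2 bonded to O7, with C3 and its ring on C1; the other has C2 bonded to C3, with O7 on C1.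

Which pairing should come with the lower barrier? The forecaster reasoned that the occupied orbital of the alkene would meet the empty orbital of the dipole. It thought that this empty orbital would have its largest lobe on C3. The forecaster assumed that the methyl group would push the coefficient of the occupied orbital onto C1, and it judged that the best match would be C3 with C1 and O7 with C2. The forecaster argued that the aryl ring on C3 would press against the methyl group if C3 bonded to C2, whereas it expected the small oxygen end to have less trouble with that group. It reasoned that the methyl group would also stabilize a partial positive charge on C2. The forecaster argued that the reactivity of the three-membered ring would compress the difference between the two barriers. The forecaster expected that the methyl-bearing carbon at oxygen path would have the lower barrier, and it guessed a size for the gap as well.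

As to the energies, barriers are counted from the separated molecules; unless something else is named they are given in electronic energy, in the gas phase, at ωB97M-V/def2-TZVP//B3LYP-D3(BJ)/def2-SVP. The blind forecast that the methyl-bearing carbon at oxygen path would have the lower barrier holds: the barrier in electronic energy above the separated molecules at ωB97M-V/def2-TZVP//B3LYP-D3(BJ)/def2-SVP in the gas phase on the methyl-bearing carbon at carbon path, 11.8 kcal/mol, is higher than that on the methyl-bearing carbon at oxygen path, 9.6 kcal/mol. On the size of the gap, the blind forecast of 2.5 kcal/mol for the gap by which the methyl-bearing carbon at oxygen path would lie below the other, both barriers taken in electronic energy above the separated molecules at ωB97M-V/def2-TZVP//B3LYP-D3(BJ)/def2-SVP in the gas phase, came out 0.3 kcal/mol too large, which counts as a hit. The methyl-bearing carbon at oxygen path is favoured over the methyl-bearing carbon at carbon path, of the paths computed, and the barrier in electronic energy above the separated molecules at ωB97M-V/def2-TZVP//B3LYP-D3(BJ)/def2-SVP in the gas phase of the methyl-bearing carbon at oxygen path lies 2.2 kcal/mol below that of the methyl-bearing carbon at carbon path.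

What do the two products come to, measured from the starting molecules? Each path closes the same kinds of bond, one between two carbons and one between carbon and oxygen, and the paths differ in which ring carbon takes which. The reaction energy in electronic energy between the separate, relaxed molecules of the two sides at ωB97M-V/def2-TZVP//B3LYP-D3(BJ)/def2-SVP in the gas phase on the methyl-bearing carbon at carbon path, -72.9 kcal/mol, is higher than that on the methyl-bearing carbon at oxygen path, -76.0 kcal/mol.

Next come the transition states. By bond order is meant the Wiberg bond order in the IAO basis, at B3LYP-D3(BJ)/def2-SVP. How far have the new bonds come on each path? On the methyl-bearing carbon at oxygen path the bonds to watch are C3-C1 and O7-C2. C3-C1 has covered 23% of the way to its product bond order at the transition state of the methyl-bearing carbon at oxygen path, and O7-C2 has covered 16% of the way to its product bond order. On average the two forming bonds stand at 19% of their change in bond order.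

On the methyl-bearing carbon at carbon path the bonds to watch are C3-C2 and O7-C1. C3-C2 has covered 23% of the way to its product bond order at the transition state of the methyl-bearing carbon at carbon path, and O7-C1 has covered 19% of the way to its product bond order. On average the two forming bonds stand at 21% of their change in bond order.

Where do the two transition states stand, set side by side? The mean share of their change in bond order that the two forming bonds have made at the transition state of the methyl-bearing carbon at carbon path, 21%, and that at the transition state of the methyl-bearing carbon at oxygen path, 19%, are about the same. On the position along the path, the transition state is early in both paths.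

How does the balance between the two forming bonds compare? The synchronicity at the transition state of the methyl-bearing carbon at oxygen path, 0.83, is smaller than that at the transition state of the methyl-bearing carbon at carbon path, 0.92.

One last pair of barriers remains, taken at the level of the geometries: the barrier in electronic energy above the separated molecules at B3LYP-D3(BJ)/def2-SVP in the gas phase on the methyl-bearing carbon at carbon path, 7.8 kcal/mol, is higher than that on the methyl-bearing carbon at oxygen path, 5.6 kcal/mol.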